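`[CoH:1]<-1(<-[C-]#[O+])(<-[CH2:2]=[CH:4]1CNc1sc(C(c2ccc(cc2)OC)=O)c(N)n1)(<-[C-]#[O+])<-[C-:5]#[O+]`

Carbon monoxide groups, the hydrogen H1 and the alkene C4-C2 sit next to Co1, and a methylene tether on C4 leads through an amine to an aminothiazole ketone with a methoxyphenyl ring. The step reads: `[CoH:1]<-1(<-[C-]#[O+])(<-[CH2:2]=[CH:4]1CNc1sc(C(c2ccc(cc2)OC)=O)c(N)n1)(<-[C-]#[O+])<-[C-:5]#[O+]>>[Co:1](<-[C-:5]#[O+])(<-[C-]#[O+])([CH2:2][CH2:4]CNc1sc(c(n1)N)C(c1ccc(OC)cc1)=O)<-[C-]#[O+]`. An arrow shows a ligand atom that lends electrons to the metal, and arrows from neighbouring carbons stand for one side-on hold. In the starting complex Co1 bears three carbon monoxide ligands. The step is a hydride shift from cobalt to the inner carbon of a bound alkene. C4-H1 forms while Co1-H1 and Co1-C4 turn into an agostic contact. In the end structure C2 is an alkyl carbon on Co1 and C4 is a methylene group carrying the former H1, while the aminothiazole and the methoxyphenyl ketone appear unchanged. Both geometries and energies were taken from a neural network potential, OrbMol v2; OrbMol v2 imitates ωB97M-V/def2-TZVPD, and a small network trained at this level on similar steps corrected geometries and energies alike. All three points were treated as singlets.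

The forecaster was given the drawing, the kind of step, the method and a note on the starting form, but no number. The forecaster read the start as an electron-rich, saturated metal hydride and judged that little reorganisation was needed. It reasoned that the carbon monoxide ligands drew electron density from the metal, leaving H1 mobile and the metal-alkene bond fairly weak. It expected a ring-like saddle point, reached by a small rotation of the alkene and a bending of the metal-hydrogen bond. It judged C4 somewhat more hindered than C2, yet it reasoned that the flexible tether and its remote ketone had little electronic effect on the changing bonds. It reasoned that the strong new carbon-hydrogen bond and the metal-carbon bond to C2 outweighed the lost metal-hydrogen and alkene bonding, with the vacant site supported at the end by a contact from a carbon-hydrogen bond. It concluded that an easy, downhill step pointed to an early to middling saddle point, with the metal-hydrogen bond only slightly stretched and the new bond still long.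

What did the calculation give for the energies? Barriers are counted from the starting minimum, as gas-phase electronic energy. The step has a barrier that comes to 2.5 kcal/mol. The barrier comes from one initial conformer. The guess for the barrier, 5.0 kcal/mol, turned out 2.5 kcal/mol too high. The second minimum sits 7.1 kcal/mol below the first. On end minus start the forecaster said -8.0 kcal/mol, which is 0.9 kcal/mol too low. One barrier of the step, forward or back, lies near the error of the method. The electronic energies include no zero-point energy, while a hydrogen moves in this step.

How does the geometry develop around Co1? At the start the alkene is already lined up with the bond from Co1 to H1. On Co1, C5 starts opposite H1, and at the end it stands beside H1. Co1-C5 is 1.80 Å at the start, 1.78 Å in the transition structure and 1.78 Å at the end. Co1-H1 goes from 1.48 Å through 1.49 Å at the saddle point to 1.77 Å. For Co1-H1 at the saddle the guess was 1.54 Å, 0.05 Å too long. At the transition state C4-H1 is 1.62 Å, at the end 1.16 Å. On C4-H1 at the saddle the forecaster named 1.72 Å, which is 0.10 Å too long. At the transition state Co1-C4 stands at 2.14 Å; it is 2.21 Å at the start and 2.24 Å at the end. At the transition state Co1-C2 is 2.08 Å, at the end 1.96 Å. C4-C2 moves from 1.36 Å through 1.40 Å in the transition state to 1.50 Å. The angle Co1-H1-C4 is 86° in the transition structure. The angle C2-Co1-H1 measures 88° in the transition structure. The drawing leaves it out, but at the end H1 and C4 are still held by Co1, an agostic contact. Forms with the ligands rearranged were not computed. No other reactive group of the molecule was examined. Only this one step of the cycle was calculated. Which carbon ends on cobalt was set by the drawing and not found by the calculation.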